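Bonds to account for in `O=[c:8]1[o:6][n:3][c:5](-[c:7]2ccncc2)[o:1]1>>O=[C:8]=[O:6].c1c[c:7]([N:3]=[C:5]=[O:1])ccn1`: C7-N3 forms, while C7-C5, N3-O6 and C8-O1 break. The step drawn here, read from left to right, is a loss of carbon dioxide from a dioxazolone to an isocyanate (the Lossen type).

The reactant `O=[c:8]1[o:6][n:3][c:5](-[c:7]2ccncc2)[o:1]1` holds a five-membered ring and a six-membered pyridine ring, joined by a single bond. Walking round the five-membered ring by label: C8 bears the exocyclic oxygen and is bonded to O6 and O1, O6 is bonded to N3, N3 to C5, and C5 back to O1. C5 also holds C7, the pyridine carbon. On the other side of the arrow, `O=[C:8]=[O:6]` keeps C8 and O6, and `c1c[c:7]([N:3]=[C:5]=[O:1])ccn1` has C7 on N3, N3 on C5 and C5 on O1. So C7 has to change partner, from C5 to N3. C5-O1 rises to a double bond, and O6-C8 rises to a double bond, as drawn.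

What I want to track: the two ring bonds, C8-O1 and N3-O6, and the pair at C7, which is C7-C5 and C7-N3. Three things are open: where the transition state stands, how high it is, and in what order these bonds go.

Conventions for these notes: the level is B3LYP-D3(BJ)/def2-SVP in the gas phase and the energies are given in electronic energy, unless something else is named; a barrier is counted from the minimum at the reactant end of the path. For the bond data, charges are IAO charges and bond orders are Wiberg bond orders in the IAO basis.

Start with C8-O1 and N3-O6 in the ring, and read C7-N3 and C7-C5 beside them. In the calculation, at 2% of the stretch of the path in which the bonds change the electronic energy at B3LYP-D3(BJ)/def2-SVP in the gas phase is 11.4 kcal/mol above the minimum at the reactant end of the path, with C7-N3 at 2.40 Å (bond order 0.01), C7-C5 at 1.50 Å (0.99), N3-O6 at 1.45 Å (0.96), C8-O1 at 1.54 Å (0.81).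

Where does the transition state lie? The transition state lies at 39% of the stretch of the path in which the bonds change. How high is it? The climb comes out as a barrier in electronic energy above the minimum at the reactant end of the path at B3LYP-D3(BJ)/def2-SVP in the gas phase that comes to 42.7 kcal/mol. Next to it stands a barrier in electronic energy above the minimum at the reactant end of the path at ωB97M-V/def2-TZVP//B3LYP-D3(BJ)/def2-SVP in the gas phase that comes to 45.2 kcal/mol.

How far have the four bonds come at that saddle point? The four forming and breaking bonds have made 46% of their change in bond order at the transition state, on average: by that measure (under 40% early, over 60% late) it is central; where it lies on the way, in per cent of the stretch, is another measure. Which bonds have come further there? N3-O6 is further along than C7-C5 at the transition state. At the transition state, C8-O1 is further along than C7-N3.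

Do the four bonds change together or one after the other? Along the path C8-O1 changes before C7-C5. Along the path N3-O6 changes before C7-N3. Along the path C7-C5 and C7-N3 change together. The path has a single stage. On the ring side, C8-O1 reaches half of its change at 18% of the stretch of the path in which the bonds change, and N3-O6 reaches half of its change at 32% of that stretch. At C7, C7-C5 reaches half of its change at 62% of that stretch, and C7-N3 reaches half of its change at 65% of that stretch.

Look again at C7-N3 and C7-C5, with the two ring bonds beside them. At 99% of the stretch of the path in which the bonds change the electronic energy at B3LYP-D3(BJ)/def2-SVP in the gas phase is 17.6 kcal/mol below the minimum at the reactant end of the path, with C7-N3 at 1.44 Å (bond order 0.94), C7-C5 at 2.02 Å (0.08), N3-O6 at 2.71 Å (0.00), C8-O1 at 2.59 Å (0.01). The point at 99% of that stretch is not the path's end: its energy stands 30.4 kcal/mol above the minimum at the product end of the path. The calculation gives a -48.0 kcal/mol reaction energy in electronic energy between the minima at the two ends of the path at B3LYP-D3(BJ)/def2-SVP in the gas phase.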